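Which bonds change in the step `C/[N+:2]([CH2-:5])=[CH:7]\C#N.CC(=O)N[CH:6]=[CH2:8]>>CC(=O)N[C@H:6]1[C@@H:7](C#N)[N:2](C)[CH2:5][CH2:8]1`, and what is its barrier?

In the ylide `C/[N+:2]([CH2-:5])=[CH:7]\C#N`, N2 carries a methyl group and a formal positive charge. C5 is a methylene end with a formal negative charge, bonded to N2. C7 is a methine carbon doubly bonded to N2, and it bears a cyano group. In the alkene `CC(=O)N[CH:6]=[CH2:8]`, C6 carries one hydrogen and the nitrogen of an acetamido group, and that nitrogen has a hydrogen of its own. C8 is the unsubstituted methylene end of the double bond C6-C8.

As drawn, from left to right, this step is a 1,3-dipolar cycloaddition of an azomethine ylide to an alkene.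

The ylide brings the chain C5, N2, C7 to the reaction, and the alkene brings C6 and C8. Two bonds form: C7-C6 joins the carbon with the cyano group to the carbon with the acetamido group, and C5-C8 joins the two methylene ends. C6-C8 and N2-C7 each drop to a single bond. The saddle point of this step has the endo shape. The cyano group and the amide carbonyl stand unchanged in reactants and product as drawn.

The product `CC(=O)N[C@@H:6]1[CH2:8][CH2:5][N:2](C)[C@@H:7]1C#N` is a pyrrolidine, a five-membered ring with no formal charge. In it, N2 bears its methyl group as the ring nitrogen, C7 bears the cyano group and one hydrogen, C6 bears the acetamido group and one hydrogen, and C5 and C8 are ring methylene groups. C6 and C7 are drawn as stereocentres.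

Gas phase, electronic energies, barriers from the complex of the two partners; the geometries come from B3LYP-D3(BJ)/def2-SVP. The two molecules first bind to a complex that lies 8.5 kcal/mol below them at M06-2X/def2-TZVP; from the separated molecules the saddle point stands at 1.7 kcal/mol: the barriers here count from the complex, where the climb starts. 10.2 kcal/mol at M06-2X/def2-TZVP, 10.2 kcal/mol at ωB97M-V/def2-TZVP: this step's barrier moves by 0.0 kcal/mol between the two. Eight of ten of the 308 steps of its class computed alike show a move between -0.6 kcal/mol and +0.2 kcal/mol, with a median of -0.3 kcal/mol: this step lies inside that span. Between M06-2X/def2-TZVP and ωB97M-V/def2-TZVP the class's median move is small, -0.3 kcal/mol: on a next step of this class computed alike it is the allowance that counts: 0.5 kcal/mol around the barrier at M06-2X/def2-TZVP with the median added, as in eight of ten or more of these steps. This step's own sum, 9.9 kcal/mol, misses its barrier at ωB97M-V/def2-TZVP by 0.3 kcal/mol: within the allowance; with nothing added the two barriers lie 0.0 kcal/mol apart; this step is itself among the 308 steps counted.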